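I begin with the drawing, and I write it out: `CN(C)C(=O)[C:7]1=[CH:3][CH:4]=[CH:2][C@@H:5]1[SiH:8](C)C>>CN(C)C(=O)[C:7]1=[CH:5][C@@H:2]([SiH:8](C)C)[CH:4]=[CH:3]1`. The ring in it has five carbon atoms. On the left, C5 carries the silyl group, whose silicon Si8 also holds two methyl groups and one hydrogen. C5 has two ring neighbours, C7 and C2. C7 carries the dimethylamide group. C2 carries a hydrogen. C3 and C4 complete the ring, each with a hydrogen of its own.

On the right, Si8 stands on C2, and C5 carries a hydrogen. The dimethylamide group stays on C7, and the methyl groups stay on Si8. Silicon starts one ring bond away from C7 and ends two ring bonds away from it.

I commit to the bookkeeping now. Si8-C5 breaks. Si8-C2 forms. That makes one bond formed and one bond broken. The ring changes its drawing as well. C5-C7 rises to a double bond. C4-C3 rises to a double bond. C2-C4 drops to a single bond. C3-C7 drops to a single bond.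

As drawn, from left to right, this step is a [1,5]-sigmatropic shift of a silyl group around a cyclopentadiene ring.

Next I need the path, and I fix my terms for it. Barriers are counted from the minimum at the reactant end of the path; unless something else is named they are given in electronic energy, in the gas phase, at B3LYP-D3(BJ)/def2-SVP. Bond orders are Wiberg bond orders in the IAO basis.

I follow the path from the reactant end and keep my eyes on Si8 and its two ring carbons, C5 and C2. 1% into the stretch of the path in which the bonds change, the electronic energy at B3LYP-D3(BJ)/def2-SVP in the gas phase stands at 5.0 kcal/mol above the minimum at the reactant end of the path; Si8-C2 is 2.64 Å long (bond order 0.06), Si8-C5 is 1.99 Å long (0.70).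

Where does the transition state lie? The transition state comes at 44% of the stretch of the path in which the bonds change. The bonds to read there are again Si8-C2 and Si8-C5. 44% into the stretch of the path in which the bonds change, the electronic energy at B3LYP-D3(BJ)/def2-SVP in the gas phase stands at 14.4 kcal/mol above the minimum at the reactant end of the path; Si8-C2 is 2.22 Å long (bond order 0.37), Si8-C5 is 2.19 Å long (0.38). Judged by how far the bond changes have come, the transition state is central.

How high is this saddle point? In the calculation, the climb comes out as a 14.4 kcal/mol barrier in electronic energy above the minimum at the reactant end of the path at B3LYP-D3(BJ)/def2-SVP in the gas phase. Beside it stands a 12.4 kcal/mol barrier in electronic energy above the minimum at the reactant end of the path at ωB97M-V/def2-TZVP//B3LYP-D3(BJ)/def2-SVP in the gas phase.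

Do Si8-C5 and Si8-C2 change together or one after the other? Along the path Si8-C5 and Si8-C2 change together. Si8-C5 reaches half of its change at 44% of the stretch of the path in which the bonds change, and Si8-C2 reaches half of its change at 45% of that stretch. Si8-C5 and Si8-C2 are about equally far along at the transition state. The path has a single stage.

I turn once more to Si8, C2 and C5. 98% into the stretch of the path in which the bonds change, the electronic energy at B3LYP-D3(BJ)/def2-SVP in the gas phase stands at 6.3 kcal/mol above the minimum at the reactant end of the path; Si8-C2 is 1.98 Å long (bond order 0.69), Si8-C5 is 2.57 Å long (0.08).

At 98% of that stretch the path is not yet at its end: the energy there lies 3.3 kcal/mol above the minimum at the product end of the path. The step has a reaction energy in electronic energy between the minima at the two ends of the path at B3LYP-D3(BJ)/def2-SVP in the gas phase that comes to 3.0 kcal/mol.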